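Look for the one bond you have to make and the one bond you have to break in this drawing: `c1ccc([S:5][O:8][CH2:4][C:9]#[C:1]c2cccnc2)cc1>>c1ccc([S@@:5]([C:1](c2cccnc2)=[C:9]=[CH2:4])=[O:8])cc1`. The step drawn here, read from left to right, is a [2,3]-sigmatropic rearrangement of a propargylic sulfenate to an allenyl sulfoxide. Which bond is new on the right? C1-S5 forms, joining the sulfur to the alkyne carbon that bears the pyridine ring, and that ring is attached at the position meta to its nitrogen. Which bond is gone? C4-O8 breaks, parting the oxygen from the methylene carbon. What do you have on the left, then? One open-chain molecule, in which S5 carries a phenyl ring and is tied through O8 to C4, and C4 stands on the alkyne at C9. And on the right? An isomer of that molecule, a sulfoxide in which S5 carries the phenyl ring, O8 and C1. What becomes of the atoms in between? C1-C9 is a triple bond on the left and a double bond on the right. C9-C4 rises to a double bond, which makes C9 the middle carbon of an allene and C4 its methylene end. O8-S5 rises to a double bond. What is new at the sulfur? S5 on the right is drawn as a stereocentre, with one defined handedness. How many atoms belong to the ring at the transition state? Five: S5, O8, C4, C9 and C1. Energies, geometries and harmonic frequencies alike come from B3LYP-D3(BJ)/def2-SVP, gas phase; the class is one in which one molecule becomes another; for both reaction energies the reactant side's energy is taken off the product side's: a difference between the reactant and the product, each at its lowest located minimum. This step's reaction energy is 10.6 kcal/mol in electronic energy and 9.1 kcal/mol with zero-point energy: a correction of -1.5 kcal/mol. Every vibration keeps some energy even at absolute zero, its zero-point energy; no molecule is gained or lost here, so the correction reflects stiffer or softer vibrations, not more or fewer of them. Leaving the class aside and counting all 14,077 computed steps in which one molecule becomes another, none larger than 26 non-hydrogen atoms, the middle one of the corrections is 0.0 kcal/mol; four in five stay between -0.9 kcal/mol and +1.8 kcal/mol; where no class is known, nothing is added to the electronic reaction energy; keep a margin of 1.8 kcal/mol. Counting this class alone, 89 steps give a median correction of -1.0 kcal/mol, four in five between -1.2 kcal/mol and -0.4 kcal/mol; the step told here stands under that range. For a further step of the class: take 1.0 kcal/mol off its electronic reaction energy to obtain the one with zero-point energy; margin 0.6 kcal/mol, as far as that range reaches from the median; both margins are on the correction between the two kinds of energy, neither on the level's own error. On this step the coarser rule adds nothing: 10.6 kcal/mol against 9.1 kcal/mol computed, 1.5 kcal/mol apart, inside the coarser rule's margin of 1.8 kcal/mol. The class's rule, worked likewise: 10.6 kcal/mol less 1.0 kcal/mol gives 9.6 kcal/mol, 0.5 kcal/mol from the computed 9.1 kcal/mol, inside the class's margin of 0.6 kcal/mol; here the class's rule comes nearer; since the class's margin is the longer side of the class's range, a step beyond the end nearer the median can still lie inside that margin. A basis as small as def2-SVP describes oxidised sulfur poorly. With the geometries unchanged, a better level, ωB97M-V/def2-TZVP, gives this step an electronic reaction energy of +1.5 kcal/mol. By experiment this kind of rearrangement runs downhill, even where a calculation makes it uphill: in solution, propargylic sulfenates as a rule turn wholly into the allenyl sulfoxides.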